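What sits on the reacting atoms? In `CC(=O)[C:6]#[N+:5][O-:2]` the carbon C6 carries an acetyl group on one side and is joined to N5 on the other, and N5 bears the terminal oxygen O2. In `[CH:9]#[C:3]c1ccccn1` the alkyne carbon C3 is attached to a pyridine ring at the position next to the ring nitrogen, while C9 carries only a hydrogen.

Which bonds must change to reach `CC(=O)[c:6]1[cH:9][c:3](-c2ccccn2)[o:2][n:5]1`? C6-C9 forms and O2-C3 forms. With N5 between C6 and O2, a ring of five atoms closes.

How high would the climb be, judged from the structures alone? The forecaster reasoned that the acetyl group on C6 pulls electron density out of the nitrile oxide and should make it a more reactive partner than one with an alkyl or aryl group. It thought that the pyridyl group leaves the alkyne not especially nucleophilic. The open terminal end of the alkyne was expected to put nothing in the way. A barrier somewhat below that of unactivated partners was therefore expected.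

How much energy would be set free? The forecaster argued that two pi bonds are traded for two sigma bonds and that the new ring should be an aromatic heterocycle. It expected the acetyl group, conjugated with that ring, to add a little.

An energy needs its convention before it means anything: unless something else is named, an energy here is an electronic energy at ωB97M-V/def2-TZVP on geometries from B3LYP-D3(BJ)/def2-SVP in the gas phase, and a barrier is counted from the separated molecules. For this saddle point the calculation gives a barrier of 10.3 kcal/mol in electronic energy above the separated molecules at ωB97M-V/def2-TZVP//B3LYP-D3(BJ)/def2-SVP in the gas phase. The blind forecast of 12.0 kcal/mol for the barrier in electronic energy above the separated molecules at ωB97M-V/def2-TZVP//B3LYP-D3(BJ)/def2-SVP in the gas phase lies 1.7 kcal/mol over the calculated value and counts as a hit.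

What of the energy between the two sides? The computed result is a -92.0 kcal/mol reaction energy in electronic energy between the separate, relaxed molecules of the two sides at ωB97M-V/def2-TZVP//B3LYP-D3(BJ)/def2-SVP in the gas phase. On this quantity, the blind forecast of -70.0 kcal/mol for the reaction energy in electronic energy between the separate, relaxed molecules of the two sides at ωB97M-V/def2-TZVP//B3LYP-D3(BJ)/def2-SVP in the gas phase lies 22.0 kcal/mol over the calculated value.

What do other levels make of the same saddle point? Side by side, on the geometries optimised at B3LYP-D3(BJ)/def2-SVP, the saddle point's and those of the minima on both sides, the barrier in electronic energy above the separated molecules in the gas phase comes to 4.2 kcal/mol at B3LYP-D3(BJ)/def2-SVP, 10.5 kcal/mol at M06-2X/6-311+G(d,p), 8.6 kcal/mol at M06-2X/6-31G(d), 4.5 kcal/mol at PBE0-D3(BJ)/def2-SVP and 10.3 kcal/mol at ωB97M-V/def2-TZVP. Each can be held against the level of the geometry. Set against B3LYP-D3(BJ)/def2-SVP, PBE0-D3(BJ)/def2-SVP//B3LYP-D3(BJ)/def2-SVP moves the barrier, counted from the separated molecules, by 0.3 kcal/mol, which counts as about the same, both in electronic energy in the gas phase. Set against B3LYP-D3(BJ)/def2-SVP, M06-2X/6-31G(d)//B3LYP-D3(BJ)/def2-SVP raises the barrier, counted from the separated molecules, by 4.4 kcal/mol, both in electronic energy in the gas phase. Set against B3LYP-D3(BJ)/def2-SVP, M06-2X/6-311+G(d,p)//B3LYP-D3(BJ)/def2-SVP raises the barrier, counted from the separated molecules, by 6.3 kcal/mol, both in electronic energy in the gas phase.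

What does a surrounding medium do to the number? For toluene, going from the gas phase to a conductor-like polarizable continuum model of toluene at B3LYP-D3(BJ)/def2-SVP, in electronic energy, raises the barrier, counted from the separated molecules, by 1.2 kcal/mol, and going from the gas phase to the SMD (solvation model based on density) continuum model of toluene at B3LYP-D3(BJ)/def2-SVP, in electronic energy, raises the barrier, counted from the separated molecules, by 1.8 kcal/mol. For acetonitrile, going from the gas phase to a conductor-like polarizable continuum model of acetonitrile at B3LYP-D3(BJ)/def2-SVP, in electronic energy, raises the barrier, counted from the separated molecules, by 2.1 kcal/mol, and going from the gas phase to the SMD (solvation model based on density) continuum model of acetonitrile at B3LYP-D3(BJ)/def2-SVP, in electronic energy, raises the barrier, counted from the separated molecules, by 2.3 kcal/mol.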